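`O=[c:3]1[o:8][n:5][c:6](-[c:1]2ccccn2)[o:7]1>>O=[C:3]=[O:8].c1cc[c:1]([N:5]=[C:6]=[O:7])nc1`

`O=[c:3]1[o:8][n:5][c:6](-[c:1]2ccccc2F)[o:7]1>>O=[C:3]=[O:8].Fc1cccc[c:1]1[N:5]=[C:6]=[O:7]`

One class holds both reactions shown: taken from left to right as drawn, either one is a loss of carbon dioxide from a dioxazolone to an isocyanate (the Lossen type).

The single change between the two structures is one ring position: the 2-pyridyl member has a ring nitrogen where the 2-fluorophenyl member has a ring carbon bearing fluorine. On the left-hand side of each reaction stands one molecule, a five-membered ring with a six-membered ring attached. The five-membered ring runs through C3, O8, N5, C6 and O7, and back to C3, with a carbonyl oxygen on C3. On the right-hand side stand two molecules: carbon dioxide, built from C3, O8 and that carbonyl oxygen, and an isocyanate, built from N5, C6, O7 and the six-membered ring. In both reactions C1-N5 is the new bond, while C1-C6, N5-O8 and C3-O7 are gone. C6-O7 rises to a double bond, and O8-C3 rises to a double bond. The changed group is bonded to C6 on the left-hand side and to N5 on the right-hand side, through C1, an atom whose bonds change. On both sides the position that differs is next to C1, and the fluorine of the 2-fluorophenyl member is one atom beyond it.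

The four numbers rest on the structures optimised at B3LYP-D3(BJ)/def2-SVP; lower means further towards the negative; at 1.0 kcal/mol or less apart, two reaction energies are too close to call; for both members the reaction energy is taken between the separate, relaxed molecules of the two sides, right-hand side less left-hand side; what is compared throughout is the electronic reaction energy in the gas phase.

The 2-pyridyl member has a reaction energy of -47.1 kcal/mol at B3LYP-D3(BJ)/def2-SVP, the 2-fluorophenyl member one of -43.7 kcal/mol; the difference comes to 3.4 kcal/mol, and the lower value belongs to the 2-pyridyl member.

Taken at ωB97M-V/def2-TZVP, the reaction energy is -44.5 kcal/mol in the 2-pyridyl member's case and -40.8 kcal/mol in the 2-fluorophenyl member's: a difference of 3.7 kcal/mol, and the 2-pyridyl member lies lower.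

The 2-fluorophenyl member's reaction energy less the 2-pyridyl member's equals the energy of an exchange on paper, in which the 2-fluorophenyl member's reaction runs forwards and the 2-pyridyl member's backwards.

As the level changes, the 2-pyridyl member's reaction energy shifts by +2.6 kcal/mol, the 2-fluorophenyl member's by +2.9 kcal/mol: the difference goes from +3.4 kcal/mol to +3.7 kcal/mol, a change of 0.3 kcal/mol.

From 190 reactions of this class 269 pairs were formed and counted: one reaction energy shifts by 3.2 kcal/mol and a pair's difference by 0.2 kcal/mol (median sizes); in eight pairs out of ten the difference changes by 0.4 kcal/mol at most; ranking is possible at B3LYP-D3(BJ)/def2-SVP for 104 pairs: at ωB97M-V/def2-TZVP the ranking comes out the same in 98, opposite in none, too close to call in 6; this pair is part of that count.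

For a pair of the class that was not counted, take the difference at ωB97M-V/def2-TZVP to be its value at B3LYP-D3(BJ)/def2-SVP: within 0.4 kcal/mol of that value eight times out of ten; the ranking is kept in 98 of 104 ranked pairs; for a single reaction energy the median shift is 3.2 kcal/mol, two times the difference's 0.2 kcal/mol or more; the counts compare one setting with the other and give no verdict on either level.

Carried over unchanged, this pair's difference would be off by 0.3 kcal/mol, within the 0.4 kcal/mol allowed; the ranking is the same both times: the 2-pyridyl member lies lower at B3LYP-D3(BJ)/def2-SVP and at ωB97M-V/def2-TZVP.

How often such an estimate holds was counted on some computed cases of the class; for further cases it may hold less often.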